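In `[CH:5]#[N+:4][NH-:9].C[C:8](C1CC1)=[CH2:2]>>C[C@@:8]1(C2CC2)[NH:9][N:4]=[CH:5][CH2:2]1`, the bonds C5-C2 and N9-C8 have to be made: what else changes, and what stands on the reacting atoms?

As drawn, from left to right, this step is a 1,3-dipolar cycloaddition of a nitrile imine to an alkene.

Two bonds form, C5-C2 and N9-C8, and none of the drawn bonds breaks. The nitrile imine `[CH:5]#[N+:4][NH-:9]` is a chain of three heavy atoms, C5, N4 and N9. C5 is its carbon end: it bears one hydrogen and is joined to N4 by a triple bond. N4 carries the formal positive charge and bears no hydrogen. N9 is the nitrogen end: it bears one hydrogen and carries the formal negative charge, and a single bond joins it to N4.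

The alkene `[CH2:2]=[C:8](C)C1CC1` has C2 and C8 joined by a double bond. C2 is a methylene end with two hydrogens and no other substituent. C8 is the disubstituted end: it bears a methyl group and a cyclopropyl group, and no hydrogen. The pairing as drawn is C5 with the methylene end C2, and N9 with the disubstituted end C8. The methyl group and the three-membered ring of the cyclopropyl group stay as they are on both sides of the arrow.

C5-N4 stands as a double bond in the product, and C2-C8 drops to a single bond. The product `C[C@:8]1(C2CC2)[CH2:2][CH:5]=[N:4][NH:9]1` is a five-membered ring of C8, N9, N4, C5 and C2, and it carries no formal charge. C2 is now a ring methylene between C5 and C8. C8 now bears four different groups, and the product is drawn with one defined configuration there.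

B3LYP-D3(BJ)/def2-SVP, gas phase, for energies, geometries and harmonic frequencies alike; in this class two molecules meet at the saddle point, and both barriers count from the separated molecules. Zero-point energy is what a molecule's vibrations keep at absolute zero; a barrier takes in its change from starting point to saddle point. This reaction's barrier: 4.9 kcal/mol in electronic energy, 6.1 kcal/mol with zero-point energy; the correction is +1.2 kcal/mol. Four in five of 176 counted reactions of the class show a correction from +0.8 kcal/mol to +1.6 kcal/mol, median +1.4 kcal/mol. What to try on a further reaction of the class: add 1.4 kcal/mol, allow a margin of 0.6 kcal/mol; at least four cases in five stayed inside that. 4.9 kcal/mol plus 1.4 kcal/mol makes 6.3 kcal/mol; computed: 6.1 kcal/mol; the gap, 0.2 kcal/mol, lies inside the margin.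

How often such an estimate holds was counted on some computed cases of the class; for further cases it may hold less often.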